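`COc1cccc([C:4](=O)[O:2]/[C:7](C)=[N:5]/C)c1`

Study note, straight from the drawing. C4 is a carbonyl carbon with an aryl ring on it, and that ring has a methoxy group meta to C4. The other neighbour of C4 is O2, a single-bonded oxygen that links on to C7. C7 carries a methyl group and a double bond to N5, and N5 carries a methyl group of its own. The step as drawn: `COc1cccc([C:4](=O)[O:2]/[C:7](C)=[N:5]/C)c1>>COc1cccc([C:4](=O)[N:5](C)[C:7](C)=[O:2])c1`.

As drawn, from left to right, this step is a Mumm rearrangement.

On the left side is an imidate whose oxygen O2 bears the aroyl group, a neutral molecule with C4, O2, C7 and N5 in an open chain, in that order. The right side is an imide, also neutral and an isomer of the left side: N5 stands between the carbonyl carbons C4 and C7, and its three carbon neighbours are C4, C7 and its methyl group. N5-C4 forms, joining the two ends of that chain. O2-C4 breaks. C4 is the atom that passes, leaving O2 for N5. C7-O2 rises to a double bond, and O2 ends up as the carbonyl oxygen of an acetyl group made of C7 and its methyl group. C7-N5 drops to a single bond. The drawing has one carbonyl group on the left and two on the right, and its carbon-nitrogen double bond exists on the left side alone.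

A reaction energy is the difference between the reactant and the product, each at its lowest located minimum; all energies are electronic energies in the gas phase; the geometries come from B3LYP-D3(BJ)/def2-SVP and stay the same at both levels. At B3LYP-D3(BJ)/def2-SVP this step's reaction energy is -16.1 kcal/mol; at ωB97M-V/def2-TZVP it is -14.7 kcal/mol: a shift of +1.4 kcal/mol. Among the 147 steps counted for this class, the same change of level shifts the reaction energy by +2.3 kcal/mol in the median, by +1.5 kcal/mol to +3.1 kcal/mol in eight of ten; among those counted, this step lies under that span. For a further step of this class, the reaction energy at ωB97M-V/def2-TZVP is estimated as the one at B3LYP-D3(BJ)/def2-SVP plus 2.3 kcal/mol, with a margin of 0.8 kcal/mol, that span's farthest reach from its median; it is the shift's spread that the margin measures: how near either level comes to the true value is another matter. On this step: -16.1 kcal/mol plus 2.3 kcal/mol gives -13.8 kcal/mol, against -14.7 kcal/mol at ωB97M-V/def2-TZVP, a gap of 0.9 kcal/mol, outside the margin.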